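The part that moves is one single bond in each drawing, the bond that ties a fluorinated benzene ring to a ring of the azole family, and you asked what it costs to swing the pair around that bond. The step, each time, is the passage of two linked aromatic rings through one plane. Take the first drawing, case A, `O=S(C)(c1c[n:7][c:6](cc1)-[n:5]1nc(C(F)(F)F)[n:2][c:3]1-[c:1]1[cH:8]ccc[c:10]1[F:9])=O`, where C3-C1 joins a triazole ring to the benzene ring, and the triazole carries a trifluoromethyl group on the carbon between its other two nitrogens. Now the second, case B, `[cH:18]1ccc[c:11]([c:19]1-[c:15]1[c:17](-[c:12]2cc(c(Cl)cc2)Cl)nc([o:16]1)CCCC(O)=O)[F:14]`, where C15-C19 joins an oxazole ring to the benzene ring, and the oxazole carries a butanoic acid chain on the carbon between its nitrogen and O16. What the two share at the moving part is the fluorinated benzene ring, plus a second aromatic ring sitting on the azole. What differs is the azole itself and that second ring: a pyridine with a methylsulfonyl group, joined through nitrogen, in case A, and a dichlorophenyl ring, joined through carbon, in case B. Behind both geometries and energies stands OrbMol v2 (a neural network potential).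

Begin with case A and keep your pencil on the drawing. Of the four atoms beside the axis of case A, N2 is bare, N5 bears an aryl ring, C8 bears a hydrogen and C10 bears a fluorine. Going through the plane brings N5 of case A past C8 and N2 past C10. Now follow the two rings as they swing. The angle between the two ring planes of case A moves from about 50° through 8° in the transition structure to about 50°. At the transition state the dihedral angle N5-C3-C1-C10 of case A comes to 169°. Next come the contacts, and it helps to find the atoms first: N7 is the pyridine nitrogen beside C6, and H8 sits on C8. Where N5 of case A passes C8, N7···H8 closes to 2.33 Å at the saddle point. Where N2 of case A passes C10, the nearest approach is N2···F9 at 2.64 Å. Then check the frame around the moving part. C3-C1 of case A is 1.47 Å at all three points. The angle N2-C3-C1 of case A goes from 124° at the start to 125° in the transition structure and to 123° at the end. The pyridine ring takes part as well. A turn about C6-N5 of case A comes with the motion. Counting starts at the first minimum, in gas-phase electronic energy. The whole passage takes a barrier of 9.1 kcal/mol for case A. A single starting conformer stands behind each barrier. End minus start of case A is 0.0 kcal/mol, too little to call one the lower. The potential stands in for ωB97M-V/def2-TZVPD.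

Now repeat the reading on the second drawing. Around C15-C19 of case B, C17 bears an aryl ring, O16 is bare, C11 bears a fluorine and C18 bears a hydrogen. At the transition state C17 of case B faces C18 and O16 faces C11. The twist about C15-C19 of case B goes from about 55° at the start to 2° at the transition state and to about 45° at the end. The torsion angle C17-C15-C19-C11 of case B is -177° in the transition structure. Find the contact atoms again: C12 is the dichlorophenyl carbon attached to C17, and H18 sits on C18. Where C17 of case B passes C18, C12···H18 closes to 2.47 Å in the transition state. Where O16 of case B passes C11, the nearest approach is O16···F14 at 2.57 Å. C15-C19 of case B keeps the value 1.46 Å from start to end. The angle C15-C19-C18 of case B moves from 120° through 120° at the transition state to 121°. The dichlorophenyl ring joins in here. A turn about C17-C12 of case B comes with the motion. The same kind of passage takes a barrier of 4.1 kcal/mol for case B. The end minus the start of case B is 0.7 kcal/mol, too little to call one the lower. A single transition state was computed in each molecule, and others may exist. Now set the two figures side by side. The barrier of case A is 5.0 kcal/mol higher than that of case B. Before you pin that gap on one atom, look again at both drawings, with their different azoles and their different neighbouring rings. These are different molecules, so a gap in barrier need not come from the axis alone.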